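What sits on the reacting atoms in `C[C:9]#[N+:4][N-:3]/[CH:6]=[N:2]/C(F)F>>C[c:9]1[n:4][n:3][cH:6][n:2]1C(F)F`? You find a methyl group on C9, a difluoromethyl group on N2 and one hydrogen on C6. The step drawn here, read from left to right, is a ring closure of an N-imidoyl nitrile imine to a 4H-1,2,4-triazole. Now read the reactant as an open chain: it runs from C9 through N4, N3 and C6 to N2. Where are the formal charges? N4 bears the plus and N3 the minus, and the product bears neither. Which bond is new? C9-N2 forms, and it joins the two ends of that chain. What changes along the chain? C9-N4 is drawn triple in the reactant and double in the product. N3-C6 rises to a double bond, and C6-N2 drops to a single bond. You end with a five-membered ring of three nitrogens and two carbons. A barrier is counted from the reactant at its lowest located minimum; every barrier here is an electronic energy at B3LYP-D3(BJ)/def2-SVP; a solvent model enters by single points alone, on the geometries optimised in the gas phase. In the gas phase this step's barrier is 6.6 kcal/mol; in a conductor-like polarizable continuum model of toluene it is 7.2 kcal/mol; the shift with the change of medium is +0.6 kcal/mol. With 44 steps of this class counted, eight of ten shifts lie from +0.2 kcal/mol to +0.8 kcal/mol, around a median of +0.5 kcal/mol; this step belongs to those counted and lies within that span. If a further step of this class is in question, the barrier in the conductor-like model of toluene is estimated as the one in the gas phase plus 0.5 kcal/mol; the margin that goes with the estimate is 0.3 kcal/mol, the span's greatest distance from the median; no error of a continuum model is in that margin, only the spread of the shift; more than half of the median shift is margin here (0.3 kcal/mol of 0.5 kcal/mol): the direction carries to a further step, the size much less so. This step's barrier by the rule is 6.6 kcal/mol plus 0.5 kcal/mol, which is 7.1 kcal/mol; in the conductor-like model of toluene the calculation finds 7.2 kcal/mol, a distance of 0.1 kcal/mol, inside the margin; had nothing been added, 0.6 kcal/mol would lie between the two.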